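A: How high is the barrier for this step?

B: Take the drawing first. `[Pd+:1]([c:5]1c(/C=C2/C(=O)Nc3c2c(OC)c(c(OC)c3)OC)c2ccccc2[nH]1)(<-[P:3](C(C)C)(C(C)C)C(C)C)<-[OH:4][B-:6]1(OCCO1)[c:2]1ccc(F)cc1>>[Pd:1]([c:5]1[nH]c2ccccc2c1/C=C1/C(=O)Nc2cc(c(c(c21)OC)OC)OC)(<-[P:3](C(C)C)(C(C)C)C(C)C)(<-[OH:4][B:6]1OCCO1)[c:2]1ccc(cc1)F`

A: Where do the numbers come from?

B: The energies and coordinates were produced by OrbMol v2 (a neural network potential).

A: What sits on palladium?

B: Pd1 holds C5, a ring carbon of an indole whose neighbouring ring carbon carries an alkene link to a trimethoxy oxindole. Pd1 carries triisopropylphosphine through P3. Pd1 also holds O4, a hydroxyl oxygen that gives both its electrons to the metal.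

A: And on boron?

B: B6 sits in a glycol ring and carries O4 along with a para-fluorophenyl group, attached through C2.

A: Which group moves?

B: The fluorophenyl group. The step is an aryl transfer from boron to palladium (a transmetalation). C2 leaves B6 for Pd1.

A: The drawing leaves questions open. Is C2 already in reach of the metal?

B: C2 already touches Pd1 at the start, though the drawing shows no bond between the two. Pd1-C2 is 2.35 Å at the outset, 2.14 Å at the top and 2.04 Å at the finish. At the outset C2-B6 is 1.64 Å, at the top 2.01 Å.

A: How are the atoms on Pd1 arranged at the top?

B: At the top the four atoms on Pd1 pair off, C2 across from P3 and O4 across from C5. At the top the angle C2-Pd1-O4 comes to 80°; it is 69° at the outset and 87° at the finish. The angle P3-Pd1-C2 goes from 176° at the top to 174° at the finish.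

A: Do the other two bonds to the metal hold their place?

B: Pd1-P3 is 2.28 Å at the outset, 2.34 Å at the top and 2.41 Å at the finish. Pd1-C5 is 1.97 Å at all three points.

A: What stands behind these geometries?

B: The potential approximates ωB97M-V with def2-TZVPD.

A: What happens to the shape at boron?

B: The sum of the three oxygen-boron-oxygen angles at B6 goes from 325° at the outset to 342° at the top and to 360° at the finish.

A: Now the energies.

B: Numbers mean gas-phase electronic energy, counted from the starting form. The barrier is a climb of 11.2 kcal/mol to the saddle point. The barrier is that of one starting conformer.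

A: Does the step run downhill overall?

B: End minus start comes to -0.6 kcal/mol, and the two count as level.

A: Is that the whole picture round the metal?

B: No further arrangement of the groups round palladium was computed.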